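The question: for the step `Fc1cc(F)cc(-c2cc[n:4][c:5]([N:6]=[N+:9]=[N-:8])c2)c1>>Fc1cc(F)cc(-c2cc[n:4]3[n:8][n:9][n:6][c:5]3c2)c1`, how high is the barrier at each of three levels of theory, and how far does the number differ between them?

One bond has to be made: N4-N8 forms, joining the ring nitrogen N4 to N8, the open end of the azide chain. No bond has to be broken as drawn, and the chain N6, N9, N8 stays in one piece. C5, the ring carbon beside N4, carries that chain through N6, and C5-N6 gains double-bond character. The formal charges of the chain, plus on N9 and minus on N8, are gone in the product as drawn. The new ring holds five atoms: N4, N8, N9, N6 and C5. It shares N4 and C5 with the six-membered ring of the reactant, and the difluorophenyl group stays on that six-membered ring.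

The step drawn here, read from left to right, is an azide-tetrazole ring closure.

The saddle point and the minima on both sides were optimised at B3LYP-D3(BJ)/def2-SVP. Two further levels, M06-2X/def2-TZVP and PBE0-D3(BJ)/def2-SVP, enter as single points on those geometries. Three things are open. What does each further level do to the barrier? How high is the barrier at each level? On which side of zero does the reaction energy lie at each level?

Throughout, energies are given in electronic energy at B3LYP-D3(BJ)/def2-SVP in the gas phase, unless something else is named, and a barrier is counted from the reactant at its lowest located minimum. The shifts come one level at a time. Set against B3LYP-D3(BJ)/def2-SVP, M06-2X/def2-TZVP//B3LYP-D3(BJ)/def2-SVP raises the barrier, counted from the reactant at its lowest located minimum, by 3.0 kcal/mol, both in electronic energy in the gas phase. The second single point is taken in the same way: set against B3LYP-D3(BJ)/def2-SVP, PBE0-D3(BJ)/def2-SVP//B3LYP-D3(BJ)/def2-SVP moves the barrier, counted from the reactant at its lowest located minimum, by 0.2 kcal/mol, which counts as about the same, both in electronic energy in the gas phase.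

On the height of the saddle point itself, with the saddle point and the minima on both sides kept as optimised at B3LYP-D3(BJ)/def2-SVP, the barrier in electronic energy above the reactant at its lowest located minimum in the gas phase comes to 20.8 kcal/mol at B3LYP-D3(BJ)/def2-SVP, 23.8 kcal/mol at M06-2X/def2-TZVP and 21.0 kcal/mol at PBE0-D3(BJ)/def2-SVP.

The remaining question concerns the two ends of the step, the open chain and the closed ring. Closing the ring comes with a reaction energy of 1.7 kcal/mol in electronic energy between the separate, relaxed molecules of the two sides at B3LYP-D3(BJ)/def2-SVP in the gas phase. The next single point assigns the same step a reaction energy of -1.5 kcal/mol in electronic energy between the separate, relaxed molecules of the two sides at M06-2X/def2-TZVP//B3LYP-D3(BJ)/def2-SVP in the gas phase. The remaining single point assigns it a reaction energy of -2.6 kcal/mol in electronic energy between the separate, relaxed molecules of the two sides at PBE0-D3(BJ)/def2-SVP//B3LYP-D3(BJ)/def2-SVP in the gas phase.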